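`Fc1ccc([C:1]([CH2:5][CH2:8][CH:3]=[CH2:2])=[CH2:6])cc1`

What happens in this rearrangement, which bonds change, and how high is the barrier?

The ring in which the bonds change is the ring of six reacting atoms at the transition state, a boat made of C6, C1, C5, C8, C3 and C2, and the reaction as drawn is `Fc1ccc([C:1]([CH2:5][CH2:8][CH:3]=[CH2:2])=[CH2:6])cc1>>Fc1ccc([C:1](=[CH2:5])[CH2:6][CH2:2][CH:3]=[CH2:8])cc1`. Start on the left, with the reactant `C=CCCC(=C)c1ccc(F)cc1`. C1 carries the para-fluorophenyl group and stands in a double bond to the methylene end C6. From C1 a chain of two methylene carbons, C5 and C8, runs to C3, and C3 stands in a double bond to the methylene end C2. Counted along the chain, the atoms run C6, C1, C5, C8, C3, C2, with a double bond at each end and three single bonds between them. C6 and C2, the two ends of this line, are unbonded in the reactant.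

Now look at the right side. In the product C6 and C2 are bonded, so C2-C6 forms. C5 and C8 are no longer bonded, so C8-C5 breaks. The double bonds change places in the same step: C1-C6 drops to a single bond, C2-C3 drops to a single bond, C5-C1 rises to a double bond, and C3-C8 rises to a double bond. C1 keeps the para-fluorophenyl group, and C5 is now its methylene end, while C8 is the methylene end of the other double bond. The two methylene carbons of the chain in the product are C6 and C2. Written without labels, `C=CCCC(=C)c1ccc(F)cc1` is the structure `C=CCCC(=C)c1ccc(F)cc1` again, so the step turns the molecule into itself and the labels alone tell the two ends apart. How high does the saddle point between these two ends stand?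

Each number in a solvent rests on single points at the gas-phase geometries, in electronic energy at B3LYP-D3(BJ)/def2-SVP, and is set against the gas phase; the barrier is counted from the minimum at the reactant end of the path; up to 0.5 kcal/mol counts as about the same. The calculation gives this step a barrier of 37.7 kcal/mol in the gas phase. The conductor-like model lowers the barrier by 0.2 kcal/mol in acetonitrile and lowers it by 0.1 kcal/mol in toluene: both count as about the same as in the gas phase. SMD lowers the barrier by 0.3 kcal/mol in acetonitrile and lowers it by 0.1 kcal/mol in toluene: both count as about the same as in the gas phase. The conductor-like model and SMD lie within 0.5 kcal/mol of each other in the barrier, for each solvent. By charge is meant the IAO charge. The labelled atoms are the six chain carbons C1, C2, C3, C5, C6 and C8 as drawn, where C2-C6 forms, C8-C5 breaks, C1-C6 drops to a single bond, C2-C3 drops to a single bond, C5-C1 rises to a double bond and C3-C8 rises to a double bond. Signs aside, the labelled atoms bear about as much charge at the transition state as at the reactant end of the path. Of every 100 steps computed alike whose labelled atoms bear about as much charge, signs aside, at the transition state, acetonitrile in the conductor-like model lowers the barrier in 55, leaves it about the same in 33 and raises it in 12: this step is one of the 33 with about the same barrier; in SMD acetonitrile leaves this step's barrier about the same.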